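The bonds to be made and broken stand on the labelled atoms of this reaction: `C/[N:9]=[CH:2]/N.C[NH:4][CH2:7]C>>C[N:9]([CH:2](N)[NH:4]C)[CH2:7]C`. What changes in this step is this: two carbon-nitrogen bonds form, a carbon-nitrogen bond breaks and a carbon-nitrogen double bond becomes a single bond; the class of this step holds steps that start from two molecules, taken from a public data set and computed anew, that share one pattern of such changes with it. The class takes in which changing bonds share an atom and leaves out all else in a structure; in size the members go up to 10 non-hydrogen atoms.

N4-C2 and C7-N9 are the bonds to make, C7-N4 is the bond to break, and C2-N9 drops to a single bond. One molecule is a small amidine, with N9 and C2 joined by the double bond. C2 carries one hydrogen and an amino group, and N9 carries a methyl group. The other molecule is a secondary amine, and its nitrogen N4 carries a hydrogen, a methyl group and an ethyl group. C7 is the methylene carbon of that ethyl group, with a methyl group and two hydrogens on it. Both molecules are neutral and open-chained as drawn. The reacting atoms are two nitrogens, N4 and N9, and two carbons, C2 and C7. At the saddle point they form a ring of four atoms, in the order N4, C2, N9, C7. Every atom of both molecules ends up in the one product. There C2 is a saturated carbon bearing three nitrogens, N4, N9 and the amino nitrogen, plus its hydrogen. N9 now bears the ethyl group through C7, beside its methyl group and C2, and N4 bears C2 in place of the ethyl group.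

In this class two molecules meet at the saddle point; level, geometries and harmonic frequencies: B3LYP-D3(BJ)/def2-SVP; ideal gases, 298.15 K, 1 atm each; barriers count from the separated molecules. To reach a free energy of activation the electronic barrier is corrected for zero-point energy, for thermal enthalpy and, through minus the temperature times its change, for entropy. This step's barrier is 75.5 kcal/mol in electronic energy and 87.4 kcal/mol in free energy: a correction of +11.9 kcal/mol. At the saddle point the two partners travel and tumble as one body; the free motion that is lost shows in the entropy term, +12.6 kcal/mol by itself. +13.9 kcal/mol is the median correction over 102 of the class's steps, and +12.0 kcal/mol to +15.1 kcal/mol holds four in five of them; the step told here lies under that range. On a further step of the class add 13.9 kcal/mol to the electronic barrier and keep a margin of 1.9 kcal/mol: that held in at least four of five counted steps. For this step the sum is 89.4 kcal/mol, the computed barrier 87.4 kcal/mol: a gap of 2.0 kcal/mol, outside the margin.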